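Question: for the step `[H]/N=[C:4](/N)[CH:2](N)[C:8](N)=[CH2:5]>>[H]/N=[C:4](/N)[CH2:5]/[C:8](N)=[CH:2]/N`, what did a forecast made from the structures alone say about the barrier, the two changing bonds and the position of the transition state, and what does the calculation give on each?

The forecaster could see the two drawn structures, the list of bonds that change, and the level and medium of the calculation. No number from the calculation was visible to it: no energy, no length, no bond order.

The structures themselves say this. In the reactant `[H]/N=[C:4](/N)[CH:2](N)[C:8](N)=[CH2:5]` the amidine carbon C4 is bonded to C2, a carbon that bears one hydrogen and an amino group. C2 is bonded to C8, which bears an amino group and is doubly bonded to the methylene carbon C5. In the product `[H]/N=[C:4](/N)[CH2:5]/[C:8](N)=[CH:2]/N` C4 is bonded to C5. Between the two pictures C5-C4 forms and C4-C2 breaks. C5-C8 drops to a single bond, and C8-C2 rises to a double bond. No hydrogen changes its place, and the reacting atoms C4, C2, C8 and C5 form a ring of four atoms at the transition state.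

The forecaster reasoned that a shift of a carbon substituent along a three-carbon frame is electronically disfavoured. It reasoned that the migrating carbon cannot easily invert, so both partial bonds should be long. The forecaster pictured positive character on the amidine carbon and negative character on the aminated three-carbon fragment. It thought that this polarisation would bring the barrier below that of a bare hydrocarbon shift, but that the charge separation would remain costly without a solvent. The forecaster judged the two sides to be alike in stabilisation, so the transition state should be central. The forecaster expected the two partial bonds to be stretched to almost equal lengths.

Now the calculation, geometry before energy. The saddle point shows lengths of 1.80 Å for C5-C4 and 1.76 Å for C4-C2 at the transition state. For the electronic picture, by bond order is meant the Wiberg bond order in the IAO basis, by charge the IAO charge, at B3LYP-D3(BJ)/def2-SVP on the data set's geometries. The calculation gives C5-C4 with a bond order of 0.63 at the transition state and C4-C2 with a bond order of 0.63. On how far each has come: C5-C4 has made 64% of its change in bond order, and C4-C2 has made 33% of its change in bond order. For the pair, the two forming and breaking bonds have made 49% of their change in bond order on average. The charges at the migrating carbon and at its new partner come out as a charge of 0.29 e on C4 and a charge of -0.37 e on C5.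

For the energies, the level is B3LYP-D3/TZVP in the gas phase and the energies are given in electronic energy, unless something else is named; a barrier is counted from the reactant as the data set optimised it on its own. The saddle point and the energies, at B3LYP-D3/TZVP, come from the RGD1 data set, which assigned the saddle point to this reaction with a trained classifier and reports no path followed from it at a DFT level; ours, on the data set's geometries, are the bond orders and charges, at B3LYP-D3(BJ)/def2-SVP. The calculation gives a barrier in electronic energy at B3LYP-D3/TZVP in the gas phase (above the reactant as the data set optimised it on its own) that comes to 72.8 kcal/mol. Between the two sides it gives a reaction energy of -1.8 kcal/mol in electronic energy at B3LYP-D3/TZVP in the gas phase (between the molecules of the two sides, each as the data set optimised it on its own). For the back reaction it gives a reverse barrier of 74.6 kcal/mol in electronic energy at B3LYP-D3/TZVP in the gas phase (above the product as the data set optimised it on its own).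

The verdicts, item by item. On the forming bond: the blind forecast of 2.22 Å for C5-C4 at the transition state was 0.42 Å too long. On the breaking bond: the forecast of 2.20 Å for C4-C2 was 0.44 Å too long. On the position of the transition state: the blind forecast that the transition state would be central holds: the transition state is central. On the barrier: the blind forecast of 42.0 kcal/mol for the barrier in electronic energy at B3LYP-D3/TZVP in the gas phase (above the reactant as the data set optimised it on its own) was 30.8 kcal/mol too low.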